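Two reactions to read: the isopropoxy member, `CC(C)O[C@H:7]1[CH:6]=[CH:3][S:8]1>>CC(C)O/[CH:7]=[CH:6]/[CH:3]=[S:8]`, and the 4-bromophenyl member, `Brc1ccc([C@@H:7]2[CH:6]=[CH:3][S:8]2)cc1>>Brc1ccc(/[CH:7]=[CH:6]/[CH:3]=[S:8])cc1`. Taken from left to right as drawn, the one reaction is a four-electron ring opening of a 2H-thiete and so is the other.

One thing separates the two drawings: the group on C7, which is an isopropoxy group in the isopropoxy member and a 4-bromophenyl group in the 4-bromophenyl member. The left-hand side of each reaction is one molecule, a four-membered ring of three carbons and one sulfur, with one carbon-carbon double bond in the ring. Going round that ring, S8 is bonded to C3, C3 is double-bonded to C6, C6 is bonded to C7, and C7 closes back onto S8. The right-hand side of each reaction is also one molecule, an open chain that runs from the group through C7, C6 and C3 to S8 at the end. In both reactions S8-C7 breaks, and the ring is gone. C3-C6 drops to a single bond. C6-C7 rises to a double bond, and S8-C3 rises to a double bond. On both sides the group sits directly on C7, an atom whose bonds change. The isopropoxy group is bound to C7 through its oxygen, the 4-bromophenyl group through a ring carbon. The bromine stands on that phenyl ring, para to the carbon bound to C7.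

Neither the level nor the medium changes: each number is a reaction energy at B3LYP-D3(BJ)/def2-SVP in the gas phase; one definition serves both members: right-hand side less left-hand side, taken between the reactant and the product, each at its lowest located minimum; reactants and products keep the structures optimised at B3LYP-D3(BJ)/def2-SVP, where their harmonic frequencies are computed as well; lower means further towards the negative; at 1.0 kcal/mol or less apart, two reaction energies are too close to call; free energy is meant at 298.15 K, with each molecule as an ideal gas at 1 atm. In electronic energy the reaction energy of the isopropoxy member is -17.6 kcal/mol and that of the 4-bromophenyl member -14.5 kcal/mol; the isopropoxy member's reaction energy is the lower of the two, by 3.1 kcal/mol. The isopropoxy member's reaction energy in free energy amounts to -17.5 kcal/mol, the 4-bromophenyl member's to -14.9 kcal/mol: the isopropoxy member is lower in reaction energy by 2.6 kcal/mol. On paper, the 4-bromophenyl member's reaction forwards and the isopropoxy member's backwards add up to an exchange, whose energy is the 4-bromophenyl member's reaction energy less the isopropoxy member's. The step from electronic energy to free energy changes the reaction energy of the isopropoxy member by +0.1 kcal/mol and that of the 4-bromophenyl member by -0.4 kcal/mol; the difference was +3.1 kcal/mol and becomes +2.6 kcal/mol: a change of 0.5 kcal/mol. For 35 pairs from 31 reactions of the class, by size, reaction energies shift by 0.4 kcal/mol in the median and differences change by 0.3 kcal/mol; eight in ten differences change by no more than 0.7 kcal/mol; a lower member is named in electronic energy in 26 pairs; in free energy that member stays lower in 26, gives way in none, and the call is too close in none; this pair is part of that count. Given a further pair from this class, take the difference as it stands in electronic energy and use that value in free energy: eight pairs out of ten stay within 0.7 kcal/mol; the lower member stays the lower in 26 of 26 pairs that can be ranked; for a single reaction energy the median shift is 0.4 kcal/mol, above the difference's 0.3 kcal/mol yet under two times that; the 0.7 kcal/mol reflects how the differences scatter, not how accurate the harmonic treatment is. Carried over unchanged, this pair's difference would be off by 0.5 kcal/mol, within the 0.7 kcal/mol allowed; and the isopropoxy member keeps the lower reaction energy from electronic energy to free energy.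

How often such an estimate holds was counted on some computed cases of the class; for further cases it may hold less often.

The electronic reaction energies are better taken from ωB97M-V/def2-TZVP, which on the same geometries gives -11.2 kcal/mol for the isopropoxy member and -6.7 kcal/mol for the 4-bromophenyl member.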